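`C[C:1]#[N+:8][S-:7].CC(C)(C)[C:4]#[CH:5]>>CC(C)(C)[c:4]1[c:1](C)[n:8][s:7][cH:5]1`

`Fc1cc(F)cc([C:1]#[N+:8][S-:7])c1.CC(C)(C)[C:4]#[CH:5]>>CC(C)(C)[c:4]1[c:1](-c2cc(F)cc(F)c2)[n:8][s:7][cH:5]1`

Taken from left to right as drawn, each of the two reactions is a 1,3-dipolar cycloaddition of a nitrile sulfide to an alkyne.

The methyl member carries a methyl group on C1, and the 3,5-difluorophenyl member carries a 3,5-difluorophenyl group on that atom: this is the one change between the two reactions. On the left-hand side of each stand two molecules. One is the nitrile sulfide, in which C1 is triple-bonded to N8 and N8 is bonded to S7, with a formal positive charge on N8 and a formal negative charge on S7. The other is the alkyne, whose triple bond joins C4, bearing a tert-butyl group, to C5, bearing a hydrogen. On the right-hand side of each stands one molecule, with a five-membered ring of C1, N8, S7, C5 and C4 and no formal charges. Two bonds form, C1-C4 and S7-C5, and they close the ring. No bond breaks as drawn. C1-N8 and C4-C5, triple on the left-hand side, are ring bonds on the right-hand side. The changed group sits directly on C1, an atom whose bonds change, on both sides: at the carbon end of the nitrile sulfide on the left, and on the ring between C4 and N8 on the right. In the 3,5-difluorophenyl member a carbon of the phenyl ring is bonded to C1, and the two fluorines stand further off on that ring.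

The structures of reactants and products were optimised once, in the gas phase, and both media use them; lower means more negative or less positive, and a lower member is named only where the two differ by more than 1.0 kcal/mol; right-hand side less left-hand side, taken between the separate, relaxed molecules of the two sides: that is either member's reaction energy; the four reaction energies are electronic energies, computed at B3LYP-D3(BJ)/def2-SVP.

The reaction energies in the gas phase are -76.7 kcal/mol (the methyl member) and -75.1 kcal/mol (the 3,5-difluorophenyl member); the difference comes to 1.6 kcal/mol, and the lower value belongs to the methyl member.

In a conductor-like polarizable continuum model of toluene the reaction energy of the methyl member is -73.9 kcal/mol and that of the 3,5-difluorophenyl member -73.8 kcal/mol: a difference of 0.1 kcal/mol, too close to call.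

On paper, the 3,5-difluorophenyl member's reaction forwards and the methyl member's backwards add up to an exchange, whose energy is the 3,5-difluorophenyl member's reaction energy less the methyl member's.

The step from the gas phase to the conductor-like model of toluene changes the reaction energy of the methyl member by +2.8 kcal/mol and that of the 3,5-difluorophenyl member by +1.3 kcal/mol; the difference between the two changes by 1.5 kcal/mol, from +1.6 kcal/mol to +0.1 kcal/mol.

In this class, where 434 pairs of 325 reactions are counted, a pair's difference changes by a median of 0.2 kcal/mol, against 1.8 kcal/mol for a reaction energy alone, both as sizes; in eight pairs out of ten the change is 0.5 kcal/mol or less; a lower member can be named in the gas phase in 229 pairs: in the conductor-like model of toluene the same member is lower in 209, the other in none, and the call is too close in 20; this pair was itself counted for the class.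

If a further pair from the class is to be judged, take the difference in the conductor-like model of toluene to be its value in the gas phase: within 0.5 kcal/mol of that value eight times out of ten; the ranking is kept in 209 of 229 ranked pairs; for a single reaction energy the median shift is 1.8 kcal/mol: at least twice a difference's 0.2 kcal/mol; the accuracy of the continuum model is not what these counts test.

For this pair the rule is off by 1.5 kcal/mol, a miss outside the 0.5 kcal/mol that covers eight pairs in ten; and a ranking is possible in the gas phase (the methyl member lower) but not in the conductor-like model of toluene.

How often such an estimate holds was counted on some computed cases of the class; for further cases it may hold less often.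

With the geometries unchanged, a better level, ωB97M-V/def2-TZVP, gives gas-phase reaction energies of -81.8 kcal/mol for the methyl member and -83.3 kcal/mol for the 3,5-difluorophenyl member. By those values the 3,5-difluorophenyl member has the lower reaction energy, the reverse of the order found above. In toluene, by the same solvent shifts as above, they become -79.0 kcal/mol for the methyl member and -82.0 kcal/mol for the 3,5-difluorophenyl member, so there the 3,5-difluorophenyl member has the lower reaction energy.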